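Student: In the rearrangement of `C#C[C@@H](OC=C)C(=O)NC` to `CNC(=O)C=C=CCC=O`, where on the path does the transition state lie, and how high is it?

Let us begin with what the drawing of `CNC(=O)[C@@H:3]([C:9]#[CH:2])[O:8][CH:5]=[CH2:6]` tells us. C3 is a stereocentre that carries three groups besides its hydrogen. One is the secondary amide group, joined through its carbonyl carbon. One is the alkyne C9-C2, whose end C2 bears only a hydrogen. The third is the ether oxygen O8. O8 in turn holds a vinyl group, C5 joined to the methylene end C6. Counting round from O8 through C3, C9, C2, C6 and C5 gives six atoms, and these six form the ring of the transition state.

Now the bonds. C6-C2 forms as a new carbon-carbon bond, and O8-C3 breaks. Around them the drawn bond orders shift. C5-O8 rises to a double bond, which gives the aldehyde. C3-C9 rises to a double bond. C6-C5 drops to a single bond, and C9-C2 drops from a triple to a double bond. The product `CNC(=O)[CH:3]=[C:9]=[CH:2][CH2:6][CH:5]=[O:8]` is an allene with C9 at its centre, the amide group at one end and the chain to the aldehyde at the other.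

What would one expect from the structures alone? A forecaster who saw only these reasoned that this is a single pericyclic event without an intermediate, so the path should run in one stage. The forecaster thought that the amide group on C3 would stabilise the character developing at C3 as O8-C3 stretches and would conjugate with the new double bond, so the barrier should come down somewhat from that of the unsubstituted parent. It reasoned that C2 would have to bend away from linearity, which should add some cost. On timing, the forecaster argued that the polarised carbon-oxygen bond next to the amide would cleave readily and that the linear alkyne would resist bending, so O8-C3 was expected to change before C6-C2. The transition state was expected to be central on the path.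

Now we follow the path itself. Two conventions come before any number: the level is B3LYP-D3(BJ)/def2-SVP in the gas phase and the energies are given in electronic energy, unless something else is named; a barrier is counted from the minimum at the reactant end of the path; and the charges are IAO charges and the bond orders are of Wiberg's kind, in the IAO basis.

Look at the two bonds across the ring on the way up: at 24% of the stretch of the path in which the bonds change the electronic energy at B3LYP-D3(BJ)/def2-SVP in the gas phase is 22.2 kcal/mol above the minimum at the reactant end of the path, with C6-C2 at 2.49 Å (bond order 0.13), O8-C3 at 1.71 Å (0.67). The top of the climb comes next, and the calculation gives a barrier of 25.3 kcal/mol in electronic energy above the minimum at the reactant end of the path at B3LYP-D3(BJ)/def2-SVP in the gas phase. An energy at a second level on the same geometry yields a barrier of 31.8 kcal/mol in electronic energy above the minimum at the reactant end of the path at ωB97M-V/def2-TZVP//B3LYP-D3(BJ)/def2-SVP in the gas phase. On the height, the blind forecast of 29.0 kcal/mol for the barrier in electronic energy above the minimum at the reactant end of the path at B3LYP-D3(BJ)/def2-SVP in the gas phase came out 3.7 kcal/mol too high.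

Where does that top lie? The transition state lies at 38% of the stretch of the path in which the bonds change. As to its position, the blind forecast that the transition state would be central does not hold: judged by how far the bond changes have come, the transition state is early.

Beyond the top, watch the same two distances once again: at 75% of the stretch of the path in which the bonds change the electronic energy at B3LYP-D3(BJ)/def2-SVP in the gas phase is 7.2 kcal/mol above the minimum at the reactant end of the path, with C6-C2 at 1.84 Å (bond order 0.76), O8-C3 at 2.20 Å (0.11).

Two questions remain. The blind forecast that the path would run in one stage holds: along the path the bonds change in one stage. Concerning the sequence of the two bonds, the forecast that O8-C3 would change before C6-C2 along the path has the numbers leaning in its favour: they put O8-C3 ahead, though not by enough on every measure for a firm call.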